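`[c:6]1(-[c:1]2[c:8]([Cl:9])ccc[cH:7]2)[n:2]c(cc[c:3]1[N:5]1CCN(C)CC1=O)NCCNc1nc(c([N+](=O)[O-])cc1)N`

Start with the rings: a central pyridine carries a chlorophenyl ring on C6, joined by the single bond C6-C1, and a piperazinone ring on C3, joined through its nitrogen N5. From the carbon on the other side of N2, a diaminoethane chain leads to a second pyridine bearing nitro and amino groups. `[c:6]1(-[c:1]2[c:8]([Cl:9])ccc[cH:7]2)[n:2]c(cc[c:3]1[N:5]1CCN(C)CC1=O)NCCNc1nc(c([N+](=O)[O-])cc1)N` You asked what it takes to turn the chlorophenyl ring on C6, and that ring is the moving part. What happens here is a turn around the bond that joins two aromatic rings, by way of the flat form. Next to the axis, C8 bears a chlorine, C7 bears a hydrogen, C3 bears a nitrogen substituent and N2 is bare. In the flat form C3 lines up with C7, and N2 with C8. A second flat form, C3 beside C8, was left out. Your answer rests on one calculation. A neural network potential named OrbMol v2 produced both geometries and energies. Before it ran, a forecaster saw only the drawing and the motion.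

The forecaster took this passage to be the gentler of the possible ones, with chlorine sliding past the bare lone pair of N2 while H7 slid past the lactam nitrogen N5. Chlorine against N2 was judged to carry a real but contained cost, held down by the absence of a hydrogen on N2, and H7 against N5 and its substituents about as much or somewhat more. The lactam ring was pictured standing roughly perpendicular to the pyridine, which eased the passage of H7 only in part, as the carbons on N5 still sat above and below the plane. In-plane bending at C6-C1 and opening of the ring angles were expected to absorb some of the load, so the forecaster added the contacts and trimmed the sum a little. At the start the rings were pictured as well twisted but short of right angles, as some conjugation and stacking of the aryl ring on the lactam pulled them in.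

Here is what came out. Barriers start from the first minimum, in gas-phase electronic energy. The turn faces a 14.8 kcal/mol barrier. The barrier is that of one starting conformer. The guess for the barrier, 9.0 kcal/mol, lay 5.8 kcal/mol too low. The second minimum sits 1.2 kcal/mol above the first. The final form then faces a barrier of 13.6 kcal/mol for the way back.

Now the geometry. At the top of the barrier the twist about C6-C1 comes to 1°; it is about 90° in the starting form and about 65° in the final form. For the twist at the start the guess stood at 62°, about 28° too narrow. At the top of the barrier the dihedral angle C3-C6-C1-C8 comes to 180°. At the top of the barrier, where C3 meets C7, N5···H7 is down to 2.09 Å. On the edge where N2 faces C8, the closest contact at the top of the barrier is N2···Cl9 at 2.86 Å. C6-C1 goes from 1.49 Å through 1.51 Å at the top of the barrier to 1.49 Å. The angle N2-C6-C1 is 117° in the starting form, 115° at the top of the barrier and 117° in the final form. Last, the pedigree of these figures. The potential approximates ωB97M-V with def2-TZVPD.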